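Read the drawing first: `O=[C:5]=[C:7](Cl)Cl.CCC[C:6]#[C:4]C>>CCC[C:6]1=[C:4](C)[C:7](Cl)(Cl)[C:5]1=O`. Two chlorine atoms sit on C7, which is doubly bonded to C5, and C5 carries the oxygen. In the other partner, a methyl group sits on C4 and a propyl chain on C6, and a triple bond joins C4 to C6.

As drawn, from left to right, this step is a [2+2] cycloaddition of a ketene with an alkyne to a cyclobutenone.

The new bonds are C7-C4 and C5-C6. C7-C5 drops to a single bond, and C6-C4 drops to a double bond. The product `CCCC1=C(C)C(Cl)(Cl)C1=O` holds a four-membered ring.

How high is the saddle point between these two ends? Energies are given in electronic energy at ωB97M-V/def2-TZVP//B3LYP-D3(BJ)/def2-SVP in the gas phase and a barrier is counted from the separated molecules, unless something else is named. The climb comes out as a barrier of 11.9 kcal/mol above the separated molecules, in electronic energy at ωB97M-V/def2-TZVP//B3LYP-D3(BJ)/def2-SVP in the gas phase.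

Does that number stay put when the kind of energy changes? Zero-point energy is the vibrational energy that a molecule retains even in its lowest vibrational state. With that term included, the step has a barrier of 12.3 kcal/mol above the separated molecules, in electronic energy with zero-point energy at ωB97M-V/def2-TZVP//B3LYP-D3(BJ)/def2-SVP in the gas phase. Enthalpy comes next, with a barrier of 11.8 kcal/mol above the separated molecules, in enthalpy at ωB97M-V/def2-TZVP//B3LYP-D3(BJ)/def2-SVP in the gas phase. The harmonic treatment then brings a barrier of 25.5 kcal/mol above the separated molecules, in free energy (harmonic, 1 atm) at ωB97M-V/def2-TZVP//B3LYP-D3(BJ)/def2-SVP in the gas phase. With the low modes treated after Grimme, the calculation has a barrier of 26.0 kcal/mol above the separated molecules, in free energy (low modes after Grimme, 1 atm) at ωB97M-V/def2-TZVP//B3LYP-D3(BJ)/def2-SVP in the gas phase. The standard state is the remaining choice, and the harmonic treatment now gives a barrier of 23.6 kcal/mol above the separated molecules, in free energy (harmonic, 1 M) at ωB97M-V/def2-TZVP//B3LYP-D3(BJ)/def2-SVP in the gas phase. The treatment after Grimme in that standard state gives a barrier of 24.1 kcal/mol above the separated molecules, in free energy (low modes after Grimme, 1 M) at ωB97M-V/def2-TZVP//B3LYP-D3(BJ)/def2-SVP in the gas phase.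

What does the method do when the geometries stay the same? Level after level on the same structures (the saddle point and the minima on both sides, from B3LYP-D3(BJ)/def2-SVP), the barrier in electronic energy above the separated molecules in the gas phase reads 5.7 kcal/mol at B3LYP-D3(BJ)/def2-SVP, 8.3 kcal/mol at B3LYP-D3(BJ)/def2-TZVP, 10.0 kcal/mol at M06-2X/6-311+G(d,p) and 11.9 kcal/mol at ωB97M-V/def2-TZVP. Within one functional, from B3LYP-D3(BJ)/def2-SVP to B3LYP-D3(BJ)/def2-TZVP//B3LYP-D3(BJ)/def2-SVP the barrier, counted from the separated molecules, rises by 2.6 kcal/mol; both barriers are in electronic energy in the gas phase. With a change of functional as well, from B3LYP-D3(BJ)/def2-SVP to M06-2X/6-311+G(d,p)//B3LYP-D3(BJ)/def2-SVP the barrier, counted from the separated molecules, rises by 4.3 kcal/mol; both barriers are in electronic energy in the gas phase.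

What does a surrounding continuum do to the climb? Two solvents answer this, each in two models. For the first solvent, going from the gas phase to a conductor-like polarizable continuum model of acetonitrile at B3LYP-D3(BJ)/def2-SVP, in electronic energy, lowers the barrier, counted from the separated molecules, by 4.5 kcal/mol. In its second model, going from the gas phase to the SMD (solvation model based on density) continuum model of acetonitrile at B3LYP-D3(BJ)/def2-SVP, in electronic energy, lowers the barrier, counted from the separated molecules, by 4.4 kcal/mol. For the other solvent, going from the gas phase to a conductor-like polarizable continuum model of toluene at B3LYP-D3(BJ)/def2-SVP, in electronic energy, lowers the barrier, counted from the separated molecules, by 2.3 kcal/mol. In its second model, going from the gas phase to the SMD (solvation model based on density) continuum model of toluene at B3LYP-D3(BJ)/def2-SVP, in electronic energy, lowers the barrier, counted from the separated molecules, by 1.8 kcal/mol.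

Where does the step lead? The step has a -53.1 kcal/mol reaction energy between the minima at the two ends of the path, in electronic energy at B3LYP-D3(BJ)/def2-SVP in the gas phase. The path ends with a -53.4 kcal/mol reaction energy between the minima at the two ends of the path, in electronic energy at ωB97M-V/def2-TZVP//B3LYP-D3(BJ)/def2-SVP in the gas phase.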